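`CC1(C)N[C@H:4]1[C:6]#[N:7]`

Let us take this one slowly, and you keep your eyes on three atoms. Two bonds change in this step: C4-C6 breaks, and C4-N7 forms. Here is the whole step with its labels: `CC1(C)N[C@H:4]1[C:6]#[N:7]>>CC1(C)N[C@H:4]1[N+:7]#[C-:6]`.

What do you see in the starting material `CC1(C)N[C@H:4]1[C:6]#[N:7]`? A ring of two carbons and a nitrogen. One ring carbon carries two methyl groups. The other ring carbon is C4, and it holds one hydrogen and the cyano group through C6. Atom N7 sits at the outer end of that group, triply bonded to C6.

And in `[C-:6]#[N+:7][C@@H:4]1NC1(C)C`? The same two atoms are still joined by a triple bond, but now N7 is the atom attached to C4. As drawn, N7 bears a formal positive charge and C6 a formal negative charge. So the two-atom unit has turned end for end on C4, and nothing else in the drawing changes.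

What does the saddle point look like? The reacting atoms C4, C6 and N7 form a ring of three atoms there.

Now you need an energy, and with it a convention. The saddle point and the minima on either side of it were optimised at B3LYP-D3(BJ)/def2-SVP, and unless something else is named, an energy here is an electronic energy at B3LYP-D3(BJ)/def2-SVP in the gas phase, and a barrier is counted from the minimum at the reactant end of the path.

How high is the climb? The calculation gives a 61.6 kcal/mol barrier in electronic energy above the minimum at the reactant end of the path at B3LYP-D3(BJ)/def2-SVP in the gas phase. And where does the path end? The calculation gives a reaction energy of 19.1 kcal/mol in electronic energy between the minima at the two ends of the path at B3LYP-D3(BJ)/def2-SVP in the gas phase.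

Here is the question for today. How much does the number move when the level changes?

Start with the dispersion term: at B3LYP-D3(BJ)/def2-SVP, in electronic energy, the D3(BJ) dispersion term moves the barrier, counted from the minimum at the reactant end of the path, by 0.4 kcal/mol, which counts as about the same. For the reaction energy, the calculation then gives a reaction energy of 19.4 kcal/mol in electronic energy between the minima at the two ends of the path at B3LYP/def2-SVP//B3LYP-D3(BJ)/def2-SVP in the gas phase.

Next functional, next basis set. The calculation finds that going from B3LYP-D3(BJ)/def2-SVP to M06-2X/def2-TZVP//B3LYP-D3(BJ)/def2-SVP, in electronic energy in the gas phase, lowers the barrier, counted from the minimum at the reactant end of the path, by 3.0 kcal/mol. Its end point comes with a reaction energy of 19.5 kcal/mol in electronic energy between the minima at the two ends of the path at M06-2X/def2-TZVP//B3LYP-D3(BJ)/def2-SVP in the gas phase.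

One functional remains. Here the calculation finds that going from B3LYP-D3(BJ)/def2-SVP to ωB97M-V/def2-TZVP//B3LYP-D3(BJ)/def2-SVP, in electronic energy in the gas phase, lowers the barrier, counted from the minimum at the reactant end of the path, by 3.6 kcal/mol. For the two minima it gives a reaction energy of 19.7 kcal/mol in electronic energy between the minima at the two ends of the path at ωB97M-V/def2-TZVP//B3LYP-D3(BJ)/def2-SVP in the gas phase.

Do you want all four barriers side by side for your notes? According to the calculation, with the saddle point and the minima on both sides kept as optimised at B3LYP-D3(BJ)/def2-SVP, the barrier in electronic energy above the minimum at the reactant end of the path in the gas phase comes to 62.0 kcal/mol at B3LYP/def2-SVP, 58.6 kcal/mol at M06-2X/def2-TZVP, 58.0 kcal/mol at ωB97M-V/def2-TZVP and 61.6 kcal/mol at B3LYP-D3(BJ)/def2-SVP.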